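`C/[N:3]=[N+:2](\C)[N-:5]C(=O)C(F)(F)F.c1coc([C:9]#[CH:1])n1>>C[N:3]1[N:2](C)[N:5](C(=O)C(F)(F)F)[CH:1]=[C:9]1c1ncco1`

`C/[N:3]=[N+:2](\C)[N-:5]C(=O)C(F)(F)F.CC(C)[C:9]#[CH:1]>>CC(C)[C:9]1=[CH:1][N:5](C(=O)C(F)(F)F)[N:2](C)[N:3]1C`

The pair shown is made of two reactions of a single class: from left to right as drawn, a 1,3-dipolar cycloaddition of an azimine to an alkyne each time.

The azimine on the left-hand side is the same molecule in the oxazol-2-yl member and the isopropyl member. It is an open chain of three nitrogens: N3 carries a methyl group and is double-bonded to N2, N2 carries a methyl group and the formal positive charge, and N5 carries the formal negative charge and a trifluoroacetyl group. Beside it stands a terminal alkyne, with C1 as the end that bears hydrogen and C9 as the inner carbon. On the right-hand side of each reaction there is one molecule, a five-membered ring of N3, N2, N5, C1 and C9. Two bonds are new there: N3-C9 and N5-C1. Nothing is cut apart, but N3-N2 drops to a single bond, and C9-C1, a triple bond on the left, is a double bond on the right. The formal charges on N2 and N5 are gone. The one group that is changed is the substituent on C9: an oxazol-2-yl ring, joined through the carbon between its oxygen and nitrogen, in the oxazol-2-yl member, and an isopropyl group, joined through its central carbon, in the isopropyl member. On the left-hand side that group sits directly on C9, an atom of the triple bond. On the right-hand side it sits on the same atom, now a ring carbon bonded to N3.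

Either member's reaction energy is a difference between the separate, relaxed molecules of the two sides: right-hand side less left-hand side; lower means more negative or less positive, and a lower member is named only where the two differ by more than 1.0 kcal/mol; the structures of reactants and products were optimised once, at B3LYP-D3(BJ)/def2-SVP, and both levels use them; the four reaction energies are electronic energies, computed for the gas phase.

At B3LYP-D3(BJ)/def2-SVP, -69.5 kcal/mol is computed as the reaction energy of the oxazol-2-yl member, -65.0 kcal/mol as that of the isopropyl member; the oxazol-2-yl member's reaction energy is the lower of the two, by 4.5 kcal/mol.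

The oxazol-2-yl member's reaction energy at B3LYP-D3(BJ)/def2-TZVP amounts to -58.3 kcal/mol, the isopropyl member's to -54.4 kcal/mol, so that the oxazol-2-yl member lies 3.9 kcal/mol lower.

The difference, the isopropyl member's reaction energy less the oxazol-2-yl member's, is what a formal exchange would cost or give: the isopropyl member's reaction forwards together with the oxazol-2-yl member's backwards.

The oxazol-2-yl member's reaction energy shifts by +11.2 kcal/mol between B3LYP-D3(BJ)/def2-SVP and B3LYP-D3(BJ)/def2-TZVP; the isopropyl member's shifts by +10.6 kcal/mol; with its sign, the difference is +4.5 kcal/mol before and +3.9 kcal/mol after the change, 0.6 kcal/mol apart.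

Within the class (570 counted pairs from 377 reactions), the median shift of a reaction energy is 9.5 kcal/mol in size, the median change of a difference 1.1 kcal/mol; eight in ten differences change by 1.8 kcal/mol or less; a lower member can be named at B3LYP-D3(BJ)/def2-SVP in 447 pairs: at B3LYP-D3(BJ)/def2-TZVP the same member is lower in 411, the other in none, and the call is too close in 36; this pair is part of that count.

For a pair of the class that was not counted, carry the difference at B3LYP-D3(BJ)/def2-SVP over unchanged; eight times out of ten the difference at B3LYP-D3(BJ)/def2-TZVP lies within 1.8 kcal/mol of that; of the 447 ranked pairs the ranking survives in 411; for a single reaction energy the median shift is 9.5 kcal/mol, two times the difference's 1.1 kcal/mol or more; agreement between the two settings is counted; the accuracy of either level is a separate matter.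

The rule, applied to this pair, misses by 0.6 kcal/mol, within the 1.8 kcal/mol allowed; the oxazol-2-yl member stays the lower member, at B3LYP-D3(BJ)/def2-SVP and at B3LYP-D3(BJ)/def2-TZVP.

How often such an estimate holds was counted on some computed cases of the class; for further cases it may hold less often.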